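The reactant `C[C:9](=O)[CH:4](N)[CH:1]=[C:3]=O` is read from its groups. C4 is a saturated carbon that bears an amino group, a hydrogen, the acetyl carbon C9 and the carbon C1. C1 bears one hydrogen and is drawn with a double bond to C3, and C3 in turn carries a doubly bonded oxygen, so C1 and C3 belong to a ketene unit. C9 is a carbonyl carbon with a methyl group. In the product `C[C:9](=O)[C:3](=O)/[CH:1]=[CH:4]\N` the acetyl carbon sits on C3, so two carbonyl groups are neighbours, and the amino group stands on a carbon of a carbon-carbon double bond.

Setting the two drawings side by side gives the list of changes. C9-C4 breaks. C3-C9 forms. C3-C1 drops to a single bond, and C1-C4 rises to a double bond. The four reacting atoms C9, C4, C1 and C3 make up a ring of four atoms at the saddle point, and the step amounts to the shift of an acetyl group from one terminus of a three-carbon frame to the other.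

What would one expect of the saddle point from the structures alone? The forecaster reasoned that a shift of this kind has no help from orbital symmetry and that it should draw its support from polarisation. The forecaster argued that the lone pair of the amino nitrogen would feed the vacancy that develops at C4 as the old bond lengthens, so that the breaking side should be cheap. The forecaster thought that the ketene carbon C3 would accept the migrating carbon as an electrophile, but it judged this support to be weaker than that on the breaking side. Cleavage was therefore expected to be further advanced than formation, with the old bond expected to be stretched and the new one guessed to be a little shorter. For the barrier the forecaster reasoned that the bridging of the acyl carbon and the bending of the ketene would be costly, while it thought that the gain in the product, with its amino group conjugated to a carbonyl group, would keep the cost in check.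

Now the geometry. In the calculated saddle point, C3-C9 at the transition state, 2.10 Å, is shorter than C9-C4, 2.16 Å. On the breaking bond: the blind forecast of 2.22 Å for C9-C4 at the transition state came out 0.06 Å too long, which counts as a hit. On the forming bond: the forecast of 2.10 Å for C3-C9 came out exactly right, which counts as a hit.

How far has each bond come? For this question, charges are IAO charges and bond orders are Wiberg bond orders in the IAO basis, at B3LYP-D3(BJ)/def2-SVP on the data set's geometries. The calculation gives C9-C4 with a bond order of 0.33 at the transition state and C3-C9 with a bond order of 0.30. On the shares of change: C9-C4 stands at 65% of its change in bond order, and C3-C9 stands at 33% of its change in bond order. On the two bonds compared: the blind forecast that C9-C4 would be further along than C3-C9 at the transition state holds: C9-C4 is further along than C3-C9 at the transition state. The frame of three carbons shows C3-C1 with a bond order of 1.21 at the transition state and C1-C4 with a bond order of 1.23. As to where the saddle point stands between the two sides: on average the two forming and breaking bonds stand at 49% of their change in bond order, and the transition state is central.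

Which of the reacting carbons carry charge there? The calculation gives a charge of 0.35 e on C9 at the transition state and a charge of -0.12 e on C4, and the ketene carbon has a charge of 0.30 e on C3.

Only now the energies, for which a convention is needed: energies are given in electronic energy at B3LYP-D3/TZVP in the gas phase, unless something else is named, and a barrier is counted from the reactant as the data set optimised it on its own. The RGD1 data set reports no path followed from this saddle point at a DFT level; it assigned the saddle point to this reaction with a trained classifier; the energies, at B3LYP-D3/TZVP, are the set's own, and the bond orders and charges are ours, at B3LYP-D3(BJ)/def2-SVP on the set's geometries. The data set lists this step in the opposite direction: the side told here as the reactant is the one that it lists as the product, and the barrier told here is counted from the data set's own energies of the saddle point and of that side. The calculation gives a 69.6 kcal/mol barrier in electronic energy at B3LYP-D3/TZVP in the gas phase (above the reactant as the data set optimised it on its own). On the height of the barrier: the blind forecast of 38.0 kcal/mol for the barrier in electronic energy at B3LYP-D3/TZVP in the gas phase (above the reactant as the data set optimised it on its own) came out 31.6 kcal/mol too low. The two sides compare through a -20.7 kcal/mol reaction energy in electronic energy at B3LYP-D3/TZVP in the gas phase (between the molecules of the two sides, each as the data set optimised it on its own). For the way back the calculation gives a reverse barrier of 90.3 kcal/mol in electronic energy at B3LYP-D3/TZVP in the gas phase (above the product as the data set optimised it on its own).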